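Anyone sitting down with this step blind has the drawn structures and the list of bonds that change, and no energy or distance from the calculation. That is all the forecaster had. Here is the step as drawn: `C[C:4](=[O:3])/[C:2](C)=[C:6](/C)[CH3:7]>>C/[C:4]([OH:3])=[C:2](\C)[C:6](C)=[CH2:7]`.

Read the left side the way you would read any enone on a page. C4 carries the carbonyl oxygen O3 and a methyl group, and is joined to C2. C2 carries a methyl group of its own and is double-bonded to C6. C6 carries two methyl carbons, and one of them, C7, holds the hydrogen H7 that moves. On the right side the former H7 sits on O3, and C7 has become a methylene end. So H7-C7 breaks and H7-O3 forms. C7-C6 rises to a double bond, and so does C2-C4. C6-C2 drops to a single bond, and C4-O3 drops to a single bond as well.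

As drawn, from left to right, this step is a [1,5] sigmatropic shift of hydrogen from a methyl group, cis to the carbonyl group, to the oxygen of an enone or enal, giving a dienol.

From those drawings the forecaster reasoned that a hydrogen transfer with no acid or base to help would be costly. It reasoned that the hydrogen would have to be shared between a carbon and an oxygen on a rigid frame, and that the skeleton would resist the transfer geometry. The forecaster assumed that the reactant would also pay a little to bring the carbonyl oxygen round toward C7. The forecaster judged that the dienol would be less stable than the ketone, so the step should be uphill. The forecaster concluded that the transition state would be late, because an uphill step should look like its product. The forecaster pictured H7-C7 already long and H7-O3 well on its way to being formed. It guessed a figure for the barrier and one for each of those two distances.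

Now the calculation, starting with the cost of the step. What follows is enthalpy at PBE0-D3(BJ)/def2-TZVP on geometries from B3LYP-D3(BJ)/def2-SVP in the gas phase wherever nothing else is named, with each barrier counted from the minimum at the reactant end of the path. With the saddle point and the minima on both sides kept as optimised at B3LYP-D3(BJ)/def2-SVP, the barrier in enthalpy above the minimum at the reactant end of the path in the gas phase comes to 22.7 kcal/mol at B3LYP-D3(BJ)/def2-SVP, 27.9 kcal/mol at M06-2X/6-31G(d), 24.8 kcal/mol at M06-2X/def2-TZVP, 25.3 kcal/mol at ωB97M-V/def2-TZVP and 21.4 kcal/mol at PBE0-D3(BJ)/def2-TZVP. The blind forecast of 40.0 kcal/mol for the barrier in enthalpy above the minimum at the reactant end of the path at PBE0-D3(BJ)/def2-TZVP//B3LYP-D3(BJ)/def2-SVP in the gas phase lies 18.6 kcal/mol over the calculated value.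

A chemist next asks how the two ends of the path compare. The computed path has a reaction energy of 9.0 kcal/mol in enthalpy between the minima at the two ends of the path at PBE0-D3(BJ)/def2-TZVP//B3LYP-D3(BJ)/def2-SVP in the gas phase.

Next comes the moving hydrogen, starting from the bond that is lost. The optimised structures have H7-C7 measuring 1.10 Å at the reactant end of the path and H7-C7 measuring 1.39 Å at the transition state. The forecast of 1.38 Å for H7-C7 is 0.01 Å shorter than the calculated value and counts as a hit. On the oxygen side they have H7-O3 measuring 0.97 Å at the product end of the path and H7-O3 measuring 1.23 Å at the transition state. The forecast of 1.25 Å for H7-O3 is 0.02 Å longer than the calculated value and counts as a hit.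

Then the bonding itself. Bond orders are Wiberg bond orders in the IAO basis and charges are IAO charges, at B3LYP-D3(BJ)/def2-SVP. Around the moving hydrogen the computed structure carries a bond order of 0.43 for H7-O3 at the transition state and a bond order of 0.43 for H7-C7. Along the carbon frame it carries a bond order of 1.36 for C7-C6 and a bond order of 1.36 for C6-C2. At the carbonyl end stand a bond order of 1.35 for C2-C4 and a bond order of 1.40 for C4-O3.

On the charges, the calculation assigns H7 with a charge of 0.16 e at the reactant end of the path and H7 with a charge of 0.27 e at the transition state. The carbon giving up the hydrogen is assigned C7 with a charge of -0.39 e at the reactant end of the path and C7 with a charge of -0.47 e at the transition state. The oxygen is assigned O3 with a charge of -0.43 e at the reactant end of the path and O3 with a charge of -0.43 e at the transition state.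

How far has the shift come at the saddle point? The path has a single stage. H7-C7 has made 56% of its change in bond order at the transition state, and H7-O3 has made 52% of its change in bond order. H7-C7 and H7-O3 are about equally far along at the transition state. The two forming and breaking bonds have made 54% of their change in bond order on average at the transition state. The blind forecast that the transition state would be late does not hold: the transition state is central.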